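`C[Si](C)(C)C[C-:5]([CH:3]=[CH2:9])[N+:1](C)=[CH2:4]`

A trimethylsilylmethyl group and a vinyl group sit on the formally anionic carbon C5 of the reactant, and a methyl group and a methylene end sit on the neighbouring, formally cationic nitrogen N1: `C[Si](C)(C)C[C-:5]([CH:3]=[CH2:9])[N+:1](C)=[CH2:4]>>C[Si](C)(C)C[C:5]1=[CH:3][CH2:9][CH2:4][N:1]1C`. As drawn, from left to right, this step is a 1,5-electrocyclisation of a C-vinyl azomethine ylide. The reacting atoms form an open chain of five, C9, C3, C5, N1 and C4, with a methylene carbon at each end. As drawn, the chain holds two double bonds, C3-C9 and N1-C4, one at each end, and C5 lies between them, joined to C3 and N1 by single bonds. C3 bears one hydrogen, and C9 and C4 bear two each. C5 bears no hydrogen; its third neighbour is the methylene carbon of the side chain, and that carbon carries the silicon atom with its three methyl groups. The two formal charges sit on adjacent atoms, so the reactant is neutral overall. The chain ends C4 and C9 are the atoms that must meet: C4-C9 forms, and it is the one new bond of the step. C3-C9 drops to a single bond. N1-C4 drops to a single bond. C5-C3 rises to a double bond. No bond breaks outright, and no hydrogen changes its carbon. The product `C[N:1]1[CH2:4][CH2:9][CH:3]=[C:5]1C[Si](C)(C)C` is a ring of five atoms closed by the new bond, with its one double bond between C5 and C3; N1 is now a neutral ring nitrogen bearing its methyl group, and C5 a neutral ring carbon bearing the trimethylsilylmethyl group. Gas phase, electronic energies, barriers from the reactant at its lowest located minimum; the geometries come from B3LYP-D3(BJ)/def2-SVP. Between B3LYP/def2-SVP and B3LYP-D3(BJ)/def2-SVP this step's barrier moves by +0.7 kcal/mol: from 11.5 kcal/mol to 12.2 kcal/mol. Its class, 93 steps computed alike, has a median of -0.5 kcal/mol for that change, with eight of ten from -1.0 kcal/mol to +0.1 kcal/mol: this step lies over the upper end of that span. Between B3LYP/def2-SVP and B3LYP-D3(BJ)/def2-SVP the class's median move is small, -0.5 kcal/mol: on a next step of this class computed alike it is the allowance that counts: 0.6 kcal/mol around the barrier at B3LYP/def2-SVP with the median added, as in eight of ten or more of these steps. For this step the sum is 11.0 kcal/mol and the barrier at B3LYP-D3(BJ)/def2-SVP 12.2 kcal/mol: 1.2 kcal/mol apart, outside the allowance; without the median added the miss is 0.7 kcal/mol; this step is itself among the 93 steps counted.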